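What are the molecules on each side of the step `CC(=O)N(C)[CH2:3][CH2:4][O:1][CH:5]=[O:8]>>CC(=O)N(C)[CH:3]=[CH2:4].[O:1]=[CH:5][OH:8]`, and which bonds are new and which are gone?

The amide nitrogen stands on C3, which also holds H3; next to it, the methylene carbon C4 holds O1, the single-bonded oxygen of a formate group. The step drawn here, read from left to right, is an ester pyrolysis (syn elimination of an acid from a carboxylic or carbonic ester).

The left side is one molecule, `CC(=O)N(C)CCOC=O`: an acetamide whose nitrogen carries a methyl group and a two-carbon chain ending in the formate group. The right side is two molecules. The first, `C=CN(C)C(C)=O`, is an acetamide whose nitrogen carries a methyl group and a vinyl group; the second, `O=CO`, is formic acid. No atom on either side bears a formal charge.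

H3-O8 is the one new bond as drawn. H3-C3 and C4-O1 are gone. C3-C4 rises to a double bond, with C3 and C4 as the two vinyl carbons. O1-C5 rises to a double bond and C5-O8 drops to a single bond. O8, the carbonyl oxygen of the ester, is the hydroxyl oxygen of the acid, and O1 is the acid's carbonyl oxygen. At the transition state the reacting atoms H3, C3, C4, O1, C5 and O8 form a ring of six atoms.

A reaction energy here is the product side's energy less the reactant side's, taken between the separate, relaxed molecules of the two sides; a single level serves throughout, B3LYP-D3(BJ)/def2-SVP in the gas phase, for geometries and harmonic frequencies too; throughout this class one molecule becomes two. This step's reaction energy: 16.0 kcal/mol in electronic energy, 12.8 kcal/mol with zero-point energy; the correction is -3.2 kcal/mol. The correction is a change in zero-point energy, the energy that every vibration keeps even at absolute zero: where one molecule splits, some of its vibrations turn into translation and rotation of the two parts, which takes from the product side's zero-point energy. For the 8,144 computed steps of whatever class in which one molecule becomes two, the largest with 24 non-hydrogen atoms, the median correction is -3.8 kcal/mol, four in five from -5.0 kcal/mol to -2.4 kcal/mol; for a step whose class is not counted, that gives: electronic reaction energy less 3.8 kcal/mol, margin 1.4 kcal/mol. In this one class 226 steps are counted: median correction -3.0 kcal/mol, four fifths of them between -3.5 kcal/mol and -2.4 kcal/mol; the step told here stands inside that range. For a further step of the class: take 3.0 kcal/mol off its electronic reaction energy to obtain the one with zero-point energy; margin 0.6 kcal/mol, that range's farthest reach from its median; such a margin covers the correction alone and says nothing of how accurate either reaction energy is. For this step the count of molecules alone leads to 12.2 kcal/mol, the calculation to 12.8 kcal/mol: a gap of 0.6 kcal/mol, inside the count's margin of 1.4 kcal/mol. Worked with the class's median, 16.0 kcal/mol less 3.0 kcal/mol comes to 13.0 kcal/mol, 0.2 kcal/mol from the computed 12.8 kcal/mol, inside the class's margin of 0.6 kcal/mol; on this step the class's rule is the closer of the two.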